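When people quote "the barrier" for this step, which number do they mean, given that I keep seeing several?

Start with the bonds in the step as drawn, `COC(=O)[CH-:5][N+:6](=O)[O-].CO[C:4](=O)[C:8](Br)=[CH2:1]>>COC(=O)[C@H:5]([N+:6](=O)[O-])[CH2:1]/[C:8](Br)=[C:4](\[O-])OC`. C5-C1 forms, C1-C8 drops to a single bond, and C8-C4 rises to a double bond. On the left, C5 carries the formal negative charge along with the nitro group and the ester group, while C1 is the methylene end of the bromo ester. On the right, the formal negative charge stands on the oxygen attached to C4, and the bromine is still on C8. The step drawn here, read from left to right, is a conjugate addition to an unsaturated carbonyl compound.

Your question now splits in two. From which minimum is the height of the saddle point counted? And how does the number respond when the same structures are given energies by another method?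

Before any number, the terms: the level is ωB97M-V/def2-TZVP//B3LYP-D3(BJ)/ma-def2-SVP (with p functions on hydrogen) in a conductor-like polarizable continuum model of dimethyl sulfoxide and the energies are given in electronic energy, unless something else is named; a barrier is counted from the separated molecules; the geometries were optimised in that medium too. The step then has a 6.3 kcal/mol barrier in electronic energy above the separated molecules at ωB97M-V/def2-TZVP//B3LYP-D3(BJ)/ma-def2-SVP (with p functions on hydrogen) in a conductor-like polarizable continuum model of dimethyl sulfoxide.

The count can start from a second point too. The same saddle point has an 11.5 kcal/mol barrier in electronic energy above the complex of the two partners at ωB97M-V/def2-TZVP//B3LYP-D3(BJ)/ma-def2-SVP (with p functions on hydrogen) in a conductor-like polarizable continuum model of dimethyl sulfoxide.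

The distance between these two zeros can also be read at the level used for the geometries. In the calculation, counted from the complex of the two partners the barrier in electronic energy at B3LYP-D3(BJ)/ma-def2-SVP (with p functions on hydrogen) in a conductor-like polarizable continuum model of dimethyl sulfoxide is 5.0 kcal/mol higher than counted from the separated molecules. The depth of the complex is no sharp number here: in a double-zeta basis close partners borrow each other's basis functions, and that lowers both the complex and the transition state by a few kcal/mol against the separated molecules.

That leaves the second question, with the structures held fixed. What becomes of the number when the method for the energy is exchanged? The barrier in electronic energy above the separated molecules in a conductor-like polarizable continuum model of dimethyl sulfoxide, always with the saddle point and the minima on both sides as optimised at B3LYP-D3(BJ)/ma-def2-SVP (with p functions on hydrogen), comes to 4.2 kcal/mol at B3LYP-D3(BJ)/ma-def2-SVP (with p functions on hydrogen), 6.6 kcal/mol at M06-2X/def2-TZVP, 2.9 kcal/mol at PBE0-D3(BJ)/def2-TZVP and 6.3 kcal/mol at ωB97M-V/def2-TZVP.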